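Question: for the addition of `CN(C)C(=O)[CH:1]=[N+:4]=[N-:5]` to `FC(F)(F)[C:6]#[CH:2]`, which gives `CN(C)C(=O)[C@H:1]1[N:4]=[N:5][CH:2]=[C:6]1C(F)(F)F`, follow the bond changes along the computed path and state where the transition state lies and how high the barrier is.

Answer. Two bonds have to be made. C1-C6 forms between the carbon of the diazo compound that carries the dimethylamide carbonyl group and the alkyne carbon that carries the trifluoromethyl group. N5-C2 forms between the terminal nitrogen and the alkyne carbon that bears the hydrogen. No bond is broken outright. C1-N4 drops to a single bond. C6-C2, drawn triple in the alkyne, is drawn double in the product, and N4-N5 remains as the double bond between the two nitrogen atoms of the product. C1, N4 and N5 come from one partner, C2 and C6 from the other, so a ring closes, and the product as drawn is a ring of five members. At the transition state the reacting atoms form a ring of five atoms, and the amide carbonyl group is s-cis to the C1-N4 bond.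

Four questions are open. Where do the atoms of the two new bonds stand at the reactant end of the path? Where along the path does the transition state lie? Does the path run through one stage or through several? How high is the barrier?

Two conventions are needed for what comes next. For the energies, the level is B3LYP-D3(BJ)/def2-SVP in the gas phase and the energies are given in electronic energy, unless something else is named; a barrier is counted from the complex of the two partners. For the bonds, the charges are IAO charges and the bond orders are of Wiberg's kind, in the IAO basis.

Start at the reactant end and look at the two gaps that have to close, from C1 to C6 and from N5 to C2. 1% into the stretch of the path in which the bonds change, the electronic energy at B3LYP-D3(BJ)/def2-SVP in the gas phase stands at 8.8 kcal/mol above the complex of the two partners; C1-C6 is 2.67 Å long (bond order 0.06), N5-C2 is 2.61 Å long (0.05).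

The next thing to look for is the top of the energy profile and its place within the bond changes. According to the calculation, the transition state lies at 37% of the stretch of the path in which the bonds change. At that place the lengths and bond orders of the two new bonds are the quantities to read. 37% into the stretch of the path in which the bonds change, the electronic energy at B3LYP-D3(BJ)/def2-SVP in the gas phase stands at 17.5 kcal/mol above the complex of the two partners; C1-C6 is 2.23 Å long (bond order 0.31), N5-C2 is 2.25 Å long (0.29). As for its character, judged by how far the bond changes have come, the transition state is early.

How does each new bond progress? In the computed bond orders, C1-C6 reaches half of its change at 50% of the stretch of the path in which the bonds change, and N5-C2 reaches half of its change at 56% of that stretch. On the number of stages, the path has a single stage.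

Now the height. The path's own level yields a barrier of 17.5 kcal/mol in electronic energy above the complex of the two partners at B3LYP-D3(BJ)/def2-SVP in the gas phase. The second level, on the same geometries, yields a barrier of 20.3 kcal/mol in electronic energy above the complex of the two partners at ωB97M-V/def2-TZVP//B3LYP-D3(BJ)/def2-SVP in the gas phase.

Finally go to the product end and look again at the same two contacts, now ring bonds of the product, and at the energy there. 98% into the stretch of the path in which the bonds change, the electronic energy at B3LYP-D3(BJ)/def2-SVP in the gas phase stands at 31.5 kcal/mol below the complex of the two partners; C1-C6 is 1.56 Å long (bond order 0.96), N5-C2 is 1.56 Å long (1.00).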